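Read the bonds off the reaction `CC(C)[N:6]=[N+:1]=[N-:9].c1coc([C:8]#[CH:7])n1>>CC(C)[n:6]1[n:1][n:9][c:8](-c2ncco2)[cH:7]1`: N6-C7 and N9-C8 have to be made. The step drawn here, read from left to right, is a 1,3-dipolar cycloaddition of an azide to an alkyne. What is the left-hand molecule? It is an azide: a chain of three nitrogens, N6, N1 and N9, with an isopropyl group on N6, a formal positive charge on N1 and a formal negative charge on N9. And its partner? It is an alkyne with a terminal carbon, C7, which bears a hydrogen, and an inner carbon, C8, which is bonded to the carbon between oxygen and nitrogen in an oxazole ring. Where do the new bonds land? N6, the nitrogen with the isopropyl group, bonds to the hydrogen-bearing C7; N9, the unsubstituted end of the chain, bonds to C8, the carbon with the oxazole ring. What has to break? The drawing shows no bond lost: N6-N1 and N1-N9, drawn double in the azide, and C7-C8, drawn triple in the alkyne, are ring bonds in the product. That product is a triazole whose five ring atoms run N6, N1, N9, C8, C7. One level serves throughout, B3LYP-D3(BJ)/def2-SVP, and the energies are electronic; every barrier is taken from the separated molecules; the structures are the gas-phase ones throughout, and a solvent model is laid on them in single-point calculations. The barrier of this step is 13.2 kcal/mol in the gas phase, 13.6 kcal/mol in a conductor-like polarizable continuum model of toluene: the change of medium shifts the barrier by +0.4 kcal/mol. With 486 steps of this class counted, eight of ten shifts lie from +0.6 kcal/mol to +1.7 kcal/mol, around a median of +1.1 kcal/mol; this step is one of the counted; it lies below that span. For a further step that belongs to this class, to get the barrier in the conductor-like model of toluene, add 1.1 kcal/mol to the one in the gas phase; the margin that goes with the estimate is 0.6 kcal/mol (so far does the span reach from its median); that margin is on the change of medium alone; with 0.6 kcal/mol of margin on 1.1 kcal/mol, eight cases of ten share the sign of the shift, while its size runs from +0.6 kcal/mol to +1.7 kcal/mol. Worked through for this step, 13.2 kcal/mol plus 1.1 kcal/mol equals 14.3 kcal/mol; the calculation in the conductor-like model of toluene gives 13.6 kcal/mol; the gap, 0.7 kcal/mol, lies outside the margin; the barrier in the gas phase, left as it is, lies 0.4 kcal/mol from the value computed in the conductor-like model of toluene: nearer than the rule's estimate.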